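What happens, bond by bond, in this step, and what is its reaction energy: `COC(=O)[c:9]1c(=O)o[cH:6][cH:3][cH:5]1.C/[CH:7]=[CH:1]/C=O>>COC(=O)[C@@:9]12C(=O)O[C@@H:6]([CH:3]=[CH:5]1)[C@H:7](C)[C@H:1]2C=O`?

Two bonds have to be made, C9-C1 and C6-C7, and each joins a carbon of the pyrone ring to a carbon of the alkene. As drawn, from left to right, this step is a Diels-Alder reaction of a 2-pyrone with an alkene. Two molecules stand on the left. One is `COC(=O)[c:9]1[cH:5][cH:3][cH:6]oc1=O`, a six-membered lactone ring that carries a methyl ester group. The other is `C/[CH:7]=[CH:1]/C=O`, a four-carbon aldehyde whose double bond is drawn trans. One molecule stands on the right: `COC(=O)[C@:9]12[CH:5]=[CH:3][C@H:6](OC1=O)[C@H:7](C)[C@H:1]2C=O`, a bridged bicyclic lactone with a new six-membered carbocycle. The drawing shows no bond broken outright, and the changes among the existing bonds are changes of order. C9-C5 drops to a single bond, C3-C6 drops to a single bond, and C1-C7 drops to a single bond. C5-C3 rises to a double bond. The new bond C9-C1 links the ester-bearing C9 to C1, which bears the aldehyde group. The new bond C6-C7 links C6, the ring carbon next to the ring oxygen, to C7, which bears the methyl group. C5 and C3 each bear one hydrogen. In the product, C9 and C6 are the bridgeheads, linked by three two-atom bridges: C5-C3, the lactone unit and C1-C7. The product is drawn with a defined configuration at each of C9, C6, C7 and C1.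

Both reaction energies are differences between the separate, relaxed molecules of the two sides, product side less reactant side; the class is one in which two molecules become one; the geometries, the harmonic frequencies and the energies all come from one level, B3LYP-D3(BJ)/def2-SVP in the gas phase. This step's reaction energy: -21.9 kcal/mol in electronic energy, -17.6 kcal/mol with zero-point energy; the correction is +4.3 kcal/mol. The correction is a change in zero-point energy, the energy that every vibration keeps even at absolute zero: one molecule made from two has more vibrations than the two had together. Taking every class together, over 22,029 computed steps in which two molecules become one, none larger than 28 non-hydrogen atoms, the median of the corrections is +4.5 kcal/mol and four in five fall between +3.4 kcal/mol and +5.6 kcal/mol; where no class is known, add 4.5 kcal/mol to the electronic reaction energy and keep a margin of 1.1 kcal/mol. That count is mostly of cycloadditions, though, and a whole class of any kind can lie outside its margin. In this class by itself 317 steps are counted: a median correction of +4.5 kcal/mol, with four in five from +4.1 kcal/mol to +4.9 kcal/mol; this step lies inside that range. With the class known, add 4.5 kcal/mol to a further step's electronic reaction energy to get the one with zero-point energy, with a margin of 0.4 kcal/mol (how far that range reaches from its median); the margins told here describe the correction's spread, not the reaction energy's accuracy. Worked on this step, the rule by the count of molecules gives -17.4 kcal/mol; computed: -17.6 kcal/mol; 0.2 kcal/mol apart, inside the count's margin of 1.1 kcal/mol. By the class's median, -21.9 kcal/mol plus 4.5 kcal/mol, the estimate for this step is -17.4 kcal/mol: a gap of 0.2 kcal/mol to the computed -17.6 kcal/mol, inside the class's margin of 0.4 kcal/mol; here the two rules come equally near.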